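`CCC(=O)[N-:1][N+:9](C)=[CH2:5].c1cc([C:8]#[CH:3])co1`

Swap the group on C8 of the triple bond from difluoromethyl to 3-furyl: what happens to the barrier, and what happens to each of the two new bonds?

Start from the drawing, 3-furyl case: `CCC(=O)[N-:1][N+:9](C)=[CH2:5].c1cc([C:8]#[CH:3])co1>>CCC(=O)[N:1]1[N:9](C)[CH2:5][CH:3]=[C:8]1c1ccoc1`. The difluoromethyl case is the same reaction with `[CH:3]#[C:8]C(F)F` in place of `[CH:3]#[C:8]c1ccoc1`. The other partner, `[CH2:5]=[N+:9](C)[N-:1]C(=O)CC`, stays as it is. Reading the labels, two bonds form, C5-C3 and N1-C8, while C5-N9 drops to a single bond and C3-C8 drops from a triple to a double bond. The product carries a five-membered ring. The varied group sits directly on C8, an atom that gains a bond. C3, its neighbour along the triple bond, carries only a hydrogen. C5 and N1 belong to the other partner.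

So the questions for later me: how high is each barrier? Does the bond at C8 alone look different, or the bond at C3 as well? Does charge on the reacting atoms differ between the two? Where does each reaction end up?

Energies first, and the convention for these notes: what follows is electronic energy at ωB97M-V/def2-TZVP on geometries from B3LYP-D3(BJ)/def2-SVP in the gas phase, with each barrier counted from the separated molecules, wherever nothing else is named. In the calculation, going from the difluoromethyl member to the 3-furyl member raises the barrier in electronic energy above the separated molecules at ωB97M-V/def2-TZVP//B3LYP-D3(BJ)/def2-SVP in the gas phase by 3.4 kcal/mol, from 9.7 kcal/mol to 13.1 kcal/mol.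

Now the two transition states, one bond at a time. Convention for this part: the charges are IAO charges and the bond orders are of Wiberg's kind, in the IAO basis, at B3LYP-D3(BJ)/def2-SVP.

The group stands on C8. The bond to ask about now is N1-C8, the one that forms at that very atom. How long is it in each structure? N1-C8 at the transition state of the difluoromethyl member, 2.38 Å, is shorter than that bond at the transition state of the 3-furyl member, 2.59 Å.

Then C5-C3, the bond that forms at the neighbouring carbon. C5-C3 at the transition state of the difluoromethyl member, 2.20 Å, is longer than that bond at the transition state of the 3-furyl member, 2.14 Å.

Setting the two bonds against each other inside one structure, at the transition state of the 3-furyl member, N1-C8 is less advanced than C5-C3. And where on the path do the two saddle points lie? In the optimised structures, the transition state is early in both members.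

Charges next, starting at the carbon that carries the group. The charge on C8 at the transition state of the 3-furyl member, 0.01 e, is more positive than that at the transition state of the difluoromethyl member, -0.04 e. At the carbon that C3 is bonding to, the charge on C5 at the transition state of the difluoromethyl member, -0.15 e, and that at the transition state of the 3-furyl member, -0.14 e, are about the same. For the remaining two reacting atoms, the difluoromethyl member shows -0.33 e on N1 at the transition state of the difluoromethyl member and -0.22 e on C3. The 3-furyl member shows -0.35 e on N1 at the transition state of the 3-furyl member and -0.24 e on C3.

Where does the step end? As computed, the reaction energy in electronic energy between the separate, relaxed molecules of the two sides at ωB97M-V/def2-TZVP//B3LYP-D3(BJ)/def2-SVP in the gas phase for the 3-furyl member, -62.0 kcal/mol, is higher than that for the difluoromethyl member, -68.3 kcal/mol.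

One more barrier comparison, on the method behind the geometries: the barrier in electronic energy above the separated molecules at B3LYP-D3(BJ)/def2-SVP in the gas phase for the 3-furyl member, 6.9 kcal/mol, is higher than that for the difluoromethyl member, 3.8 kcal/mol.

Does the barrier go with the C5-C3 distance at the transition state in this pair?

In this pair the lower barrier in electronic energy above the separated molecules at ωB97M-V/def2-TZVP//B3LYP-D3(BJ)/def2-SVP in the gas phase goes with the longer C5-C3 distance at the transition state.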